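Start with what the forecaster could see, and what it could not. It saw the two drawn molecules, the list of bonds that change, and the method to be used; it saw no energy, no length and no bond order. You are in the same position for the next few minutes, so look at the structures with me.

Partner A is `C[CH:9]([OH:1])[NH:4]O`, which bears O1, N4, H1 and C9, and partner B is `[CH2:5]=[CH:2]C`, which bears C2 and C5. In partner A the carbon C9 carries a hydroxyl group through O1 and a hydroxylamino group through N4. In partner B the carbon C2 bears a methyl group and C5 is the methylene end. What has to happen? The whole step reads `C[CH:2]=[CH2:5].C[CH:9]([OH:1])[NH:4]O>>C[CH:9]=[O:1].C[CH:2]([CH3:5])[NH:4]O`. H1-O1 breaks and C5-H1 forms, so the hydrogen moves from oxygen to carbon. N4-C9 breaks and C2-N4 forms, so the nitrogen changes its carbon. C9-O1 rises to a double bond and C2-C5 drops to a single bond. The reacting atoms C2, C5, H1, O1, C9 and N4 close a ring of six atoms at the transition state.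

How did the forecast run from there? The forecaster reasoned that nitrogen leaves a carbon like C9 only with difficulty. It reasoned that the alkene is a weak nucleophile, so the climb should be costly in spite of the cyclic arrangement. On the geometry, the forecaster expected the hydrogen to be somewhat on its way from O1 to C5, with its bond to oxygen stretched. The bond from N4 to C2 should still be long at that point, since the forecaster thought that heavy atoms lag behind a moving proton. The breaking at C9 was expected to be partial. The forecaster pictured a transition state placed centrally between the reactant complex and the products.

Now the calculation, one thing after the other. Where does the hydrogen stand? The oxygen-hydrogen bond starts from an H1-O1 distance of 0.97 Å at the reactant end of the path, and the optimised saddle point has an H1-O1 distance of 1.16 Å at the transition state. The forecast of 1.25 Å for H1-O1 came out 0.09 Å too long, which counts as a hit. On the carbon side you find a C5-H1 distance of 1.50 Å.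

And the nitrogen? The new bond to the alkene shows a C2-N4 distance of 1.87 Å, on its way to a C2-N4 distance of 1.47 Å at the product end of the path. For this length, the blind forecast of 2.05 Å for C2-N4 at the transition state came out 0.18 Å too long. The bond that nitrogen must give up has an N4-C9 distance of 1.53 Å.

Which atoms move as the system crosses the top? The saddle point has a single imaginary frequency of 1027i cm-1. Within that mode, C5-H1 makes up 55% of the stretching of the four forming and breaking bonds in the imaginary mode, and H1-O1 makes up 43% of the stretching of the four forming and breaking bonds in the imaginary mode.

How high is the top? A word on conventions: what follows is electronic energy at M06-2X/def2-TZVP on geometries from B3LYP-D3(BJ)/def2-SVP in the gas phase wherever nothing else is named, with each barrier counted from the complex of the two partners. Computed in this way, the step has a 36.4 kcal/mol barrier in electronic energy above the complex of the two partners at M06-2X/def2-TZVP//B3LYP-D3(BJ)/def2-SVP in the gas phase. The blind forecast of 38.0 kcal/mol for the barrier in electronic energy above the complex of the two partners at M06-2X/def2-TZVP//B3LYP-D3(BJ)/def2-SVP in the gas phase came out 1.6 kcal/mol too high, which counts as a hit. Across the whole step you get a reaction energy of -11.4 kcal/mol in electronic energy between the minima at the two ends of the path at M06-2X/def2-TZVP//B3LYP-D3(BJ)/def2-SVP in the gas phase.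

How far have the bonds come at the top? You need a measure for that: the bond orders are of Wiberg's kind, in the IAO basis and the charges are IAO charges, at B3LYP-D3(BJ)/def2-SVP. By this measure C2-N4 stands at 53% of its change in bond order at the transition state, and N4-C9 stands at 12% of its change in bond order. For the hydrogen, H1-O1 stands at 39% of its change in bond order, and C5-H1 stands at 37% of its change in bond order. Over the set, the four forming and breaking bonds have made 35% of their change in bond order on average. As to where the saddle point lies on the path, the blind forecast that the transition state would be central does not hold: the saddle point is early.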